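The bonds to make and break come first, read off `C[C@@:9]1(C(F)F)[CH:3]=[CH:4][O:2]1>>C/[C:9](C(F)F)=[CH:3]/[CH:4]=[O:2]`. The step drawn here, read from left to right, is a four-electron ring opening of a 2H-oxete.

Bookkeeping for later me: O2-C9 breaks, and that is the one link between atoms that is lost. No pair of atoms that was unbonded in the reactant becomes bonded in the product, so nothing forms as a fresh connection. The other three changes are changes of order along the chain of atoms that stays: O2-C4 rises to a double bond, C3-C9 rises to a double bond, and C4-C3 drops to a single bond.

Now the reactant. It is a four-membered ring of O2, C4, C3 and C9. O2 is the ring oxygen, with single bonds to C4 and C9. C4 and C3 are the two alkene carbons of the ring, joined by the ring double bond, and each bears one hydrogen. C9 is the saturated ring carbon. Beyond its ring bonds to O2 and C3 it bears a methyl group and a difluoromethyl group, and those four different substituents make it a stereocentre, drawn with one definite configuration. The fluorines are on the difluoromethyl carbon, and none of the bonds of that group is among those that change.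

The product is an open chain with no ring. C4 is now an aldehyde carbon, and C9 is an alkene carbon that has lost its stereocentre. The new C3-C9 double bond is drawn with C4 and the methyl group on opposite sides.

Gas phase, electronic energies, barriers from the reactant at its lowest located minimum; the geometries come from B3LYP-D3(BJ)/def2-SVP. -2.8 kcal/mol: by so much this step's barrier moves from M06-2X/def2-TZVP, 30.5 kcal/mol, to ωB97M-V/def2-TZVP, 27.7 kcal/mol. Over 206 steps of the class, computed alike, that change has a median of -2.7 kcal/mol; its middle eight tenths run from -3.1 kcal/mol to -2.3 kcal/mol: this step lies inside that span. In eight of ten or more of these steps the class's median, added to the barrier at M06-2X/def2-TZVP, gave the barrier at ωB97M-V/def2-TZVP to within 0.4 kcal/mol: on a next step of the class computed alike allow for that much. For this step too the sum came within the allowance: 27.8 kcal/mol, 0.1 kcal/mol from its barrier at ωB97M-V/def2-TZVP.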